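A: On seeing `[H]/N=[C-:5]/[N:8]([N:6]=[NH2+])[CH3:7]` beside `[H]/N=[C:5](/[N:8]=[N:6]/N)[CH3:7]`, the forecaster thought of a shift of a methyl group between neighbouring atoms. The drawn reactant carries a formal negative charge on C5 and a formal positive charge on the terminal nitrogen. The drawn product carries none.

B: Which bonds change between the two drawings?

A: C7-N8 breaks. C7-C5 forms. N8-N6 rises to a double bond, and the double bond from N6 to the terminal nitrogen drops to a single bond. The three atoms C5, C7 and N8 make up a ring of three at the transition state.

B: How did the forecaster reason from there?

A: The forecaster pictured the electron pair on C5 building the new bond to the methyl carbon. It reasoned that the electrons of the breaking bond would stay on N8, and that they would then make a double bond to N6 and quench the positive charge. The forecaster concluded that the loss of both charges, together with what it mistook for an extra double bond (the nitrogen-nitrogen double bond only shifts), should release a great deal of energy.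

B: And what was the transition state expected to look like?

A: The forecaster argued that such a driving force should give an early transition state. It reasoned that the methyl carbon would be kept rather close to N8, and that the new bond to C5 would be only partly made. Both partial bonds were expected to be longer than ordinary single bonds, and the breaking one was expected to be the shorter of the two.

B: And the height of the barrier?

A: The forecaster thought that the cost would lie in bending the methyl group into the bridge and in partly breaking its bond to nitrogen. It reasoned that a methyl shift onto such a carbon should be harder than one onto a cationic carbon, but that the driving force would reduce the demand. A moderate barrier was what it expected.

B: Then the geometry at the saddle point.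

A: The calculation gives C7-N8 at 1.98 Å and C7-C5 at 2.27 Å at the transition state.

B: What do bond order and charge mean in what you say next?

A: A word on that: the bond orders are of Wiberg's kind, in the IAO basis and the charges are IAO charges, at B3LYP-D3(BJ)/def2-SVP on the data set's geometries. The calculation gives C7-N8 with a bond order of 0.41 at the transition state and C7-C5 with a bond order of 0.24. The neighbouring bond appears as N8-N6 with a bond order of 1.45.

B: How far has each of the two bonds changed?

A: On their shares: C7-N8 has made 57% of its change in bond order, and C7-C5 has made 24% of its change in bond order. At the transition state, C7-N8 is further along than C7-C5. On the average: the two forming and breaking bonds have made 40% of their change in bond order on average at the transition state.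

B: And the charges in the ring of three?

A: The calculation gives a charge of 0.25 e on C5, a charge of -0.40 e on C7 and a charge of -0.01 e on N8.

B: Now the energies. By what convention?

A: For all of them, the level is B3LYP-D3/TZVP in the gas phase and the energies are given in electronic energy, unless something else is named; a barrier is counted from the reactant as the data set optimised it on its own. The saddle point and the energies, at B3LYP-D3/TZVP, come from the RGD1 data set, which assigned the saddle point to this reaction with a trained classifier and reports no path followed from it at a DFT level; ours, on the data set's geometries, are the bond orders and charges, at B3LYP-D3(BJ)/def2-SVP. The data set lists this step in the opposite direction: the side told here as the reactant is the one that it lists as the product, and the barrier told here is counted from the data set's own energies of the saddle point and of that side.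

B: How high is the barrier?

A: The calculation gives a 41.7 kcal/mol barrier in electronic energy at B3LYP-D3/TZVP in the gas phase (above the reactant as the data set optimised it on its own).

B: And the two sides against each other?

A: The calculation gives a -46.2 kcal/mol reaction energy in electronic energy at B3LYP-D3/TZVP in the gas phase (between the molecules of the two sides, each as the data set optimised it on its own). For the way back it gives an 87.9 kcal/mol reverse barrier in electronic energy at B3LYP-D3/TZVP in the gas phase (above the product as the data set optimised it on its own).

B: Then item by item. The breaking bond?

A: On its length: the blind forecast of 1.88 Å for C7-N8 at the transition state came out 0.10 Å too short, which counts as a hit.

B: The forming bond?

A: On its length: the forecast of 2.10 Å for C7-C5 came out 0.17 Å too short.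

B: The position of the transition state?

A: On that: the blind forecast that the transition state would be early does not hold: the saddle point is central.

B: And the barrier?

A: On its height: the blind forecast of 18.0 kcal/mol for the barrier in electronic energy at B3LYP-D3/TZVP in the gas phase (above the reactant as the data set optimised it on its own) came out 23.7 kcal/mol too low.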